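`Br[C:9]([CH:1]=[CH2:4])=[CH2:8].CO/[CH:5]=[CH:6]/C#N`

What happens to this reaction when the group on C9 is bromo in one case and methyl in the other?

Start with the ring of six atoms in which the bonds change: C1, C4, C5, C6, C8 and C9, and the shape of the transition state is exo. Four of these atoms belong to the diene, which is `[CH2:4]=[CH:1][C:9](=[CH2:8])Br` in the bromo member and `[CH2:4]=[CH:1][C:9](=[CH2:8])C` in the methyl member. C5 and C6 belong to the other molecule, `CO/[CH:5]=[CH:6]/C#N`, with a methoxy group on C5 and a cyano group on C6. Two new bonds form, C4-C5 and C8-C6. C5-C6, C4-C1 and C9-C8 each drop to a single bond, and C1-C9 rises to a double bond, as the bromo product `CO[C@@H]1CC=C(Br)C[C@H]1C#N` shows.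

The group that varies stands on C9. That atom belongs to the ring and takes on no new partner, while its neighbour C8 does. C4, at the other end of the diene, is joined to C9 only through C1. What does the change on C9 do to the barrier? Does it reach the new bond at C8, and does it reach C4-C5 as well?

Now the energies, and what follows is electronic energy at ωB97M-V/def2-TZVP on geometries from B3LYP-D3(BJ)/def2-SVP in the gas phase wherever nothing else is named, with each barrier counted from the separated molecules. Going from the methyl member to the bromo member lowers the barrier in electronic energy above the separated molecules at ωB97M-V/def2-TZVP//B3LYP-D3(BJ)/def2-SVP in the gas phase by 2.0 kcal/mol, from 27.2 kcal/mol to 25.2 kcal/mol.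

Next come the two transition states, beginning with C8-C6, the new bond on the neighbour of C9, and going on to C4-C5. To follow the bonds we use bond orders, and the bond orders are of Wiberg's kind, in the IAO basis, at B3LYP-D3(BJ)/def2-SVP. How far has each bond come in the bromo member, and how far in the methyl member? In the calculation, the two members are about the same in the mean share of their change in bond order that the two forming bonds have made, the share of its change in bond order that C4-C5 has made and the share of its change in bond order that C8-C6 has made, all at the transition state. Where do these saddle points stand on the path? Here the transition state is early in both members. How evenly do the two new bonds change in each member? The computed structures answer that: the synchronicity at the transition state of the bromo member, 0.95, is larger than that at the transition state of the methyl member, 0.89.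

Each drawn product is a ring of six carbons with its bromo or methyl group on the double bond at C9. Where does the step end in energy? For the two products, the reaction energy in electronic energy between the separate, relaxed molecules of the two sides at ωB97M-V/def2-TZVP//B3LYP-D3(BJ)/def2-SVP in the gas phase for the methyl member, -41.5 kcal/mol, and that for the bromo member, -42.0 kcal/mol, are about the same. A last look at the two barriers: the barrier in electronic energy above the separated molecules at B3LYP-D3(BJ)/def2-SVP in the gas phase for the methyl member, 20.9 kcal/mol, is higher than that for the bromo member, 18.8 kcal/mol.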